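What happens in `CO[C:5]1=[CH:8][CH:6]=[CH:7][C@@H:2]1[SiH3:3]>>CO[C@@:5]1([SiH3:3])[CH:8]=[CH:6][CH:7]=[CH:2]1`, how high is its barrier, and what does its saddle point look like?

The forecaster thought of silicon above all. It reasoned that the long and polarizable silicon-carbon bond should let silicon bridge two ring carbons with ease. It judged that silicon could become pentacoordinate-like on the way. It expected a low-lying empty orbital on silicon to stabilise the delocalised ring fragment.

Before we follow that reasoning further, let us read the drawing together. In the reactant the silyl group stands on C2, a saturated ring carbon that also carries one hydrogen. Its neighbour in the ring, C5, bears the methoxy group. The double bonds of the reactant are C5-C8 and C6-C7. In the product C5 bears both the methoxy group and the silyl group, and the double bonds are C8-C6 and C2-C7. So Si3-C2 breaks and Si3-C5 forms. Around the ring, C5-C8 and C6-C7 each drop to a single bond, while C2-C7 and C8-C6 each rise to a double bond.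

The step drawn here, read from left to right, is a [1,5]-sigmatropic shift of a silyl group around a cyclopentadiene ring.

Now back to the forecaster and the methoxy group. It expected the conjugation between oxygen and the diene to be lost once C5 became quaternary. It reasoned that the product should therefore be less stable than the reactant. That cost should push the barrier up a little and shift the transition state toward the product side. The forecaster argued that an oxygen lone pair might also donate into partial positive character on the bridged ring carbon. That donation should offset part of the cost and keep the transition state balanced. Silicon should then bridge C2 and C5 roughly evenly. Both silicon-carbon distances should be stretched beyond a normal single bond. The forecaster reasoned that a less stable product should make the bond to C5 slightly shorter than the bond to C2. It expected that difference to be small. It concluded that the transition state would be central. The forecaster inferred a single figure for the barrier from these arguments.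

Let us turn to the height of the climb. Barriers are counted from the reactant at its lowest located minimum; unless something else is named they are given in electronic energy, in the gas phase, at ωB97M-V/def2-TZVP//B3LYP-D3(BJ)/def2-SVP. The calculation gives a barrier in electronic energy above the reactant at its lowest located minimum at ωB97M-V/def2-TZVP//B3LYP-D3(BJ)/def2-SVP in the gas phase that comes to 19.3 kcal/mol. The blind forecast of 17.0 kcal/mol for the barrier in electronic energy above the reactant at its lowest located minimum at ωB97M-V/def2-TZVP//B3LYP-D3(BJ)/def2-SVP in the gas phase came out 2.3 kcal/mol too low.

Next come the two silicon-carbon contacts, one at a time. The reactant has an Si3-C2 distance of 1.91 Å at the reactant end of the path. The optimised saddle point has an Si3-C2 distance of 2.24 Å at the transition state. The forecast of 2.32 Å for Si3-C2 came out 0.08 Å too long, which counts as a hit. For the new bond, the product has an Si3-C5 distance of 1.97 Å at the product end of the path. The saddle point has an Si3-C5 distance of 2.13 Å at the transition state. The forecast of 2.24 Å for Si3-C5 came out 0.11 Å too long, which counts as a hit.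

Distances are one view of the saddle point, and electron counts give another. The charges are IAO charges and the bond orders are of Wiberg's kind, in the IAO basis, at B3LYP-D3(BJ)/def2-SVP. The charges on the migrating silicon and on C2 come in pairs. The reactant has Si3 with a charge of 0.65 e at the reactant end of the path and C2 with a charge of -0.37 e. The saddle point has Si3 with a charge of 0.67 e at the transition state and C2 with a charge of -0.23 e.

The bond orders at that same point cover silicon and the ring. Silicon is bound with a bond order of 0.46 for Si3-C5 and a bond order of 0.36 for Si3-C2. Around the ring, the saddle point has a bond order of 1.38 for C2-C7 and a bond order of 1.46 for C8-C6. Beside them stand a bond order of 1.24 for C5-C8 and a bond order of 1.42 for C6-C7.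

How far along the path does that place the saddle point? Si3-C5 stands at 59% of its change in bond order, and Si3-C2 stands at 61% of its change in bond order. The two forming and breaking bonds have made 60% of their change in bond order on average. Along the path the bonds change in one stage. As for the look of the saddle point, the blind forecast that the transition state would be central does not hold: the saddle point is late.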